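All the forecaster had to go on was the drawing, the bonds that change, the level, the medium and what was asked; it could see no number from the calculation. The drawing is this: `Clc1cccc([N:3]=[N+:5]=[N-:9])c1.FC(F)(F)C[C:7]#[CH:8]>>FC(F)(F)C[c:7]1[n:9][n:5][n:3](-c2cccc(Cl)c2)[cH:8]1`. The step drawn here, read from left to right, is a 1,3-dipolar cycloaddition of an azide to an alkyne. Partner A is `[N-:9]=[N+:5]=[N:3]c1cccc(Cl)c1`, which bears N3, N5 and N9, and partner B is `[CH:8]#[C:7]CC(F)(F)F`, which bears C7 and C8.

Start with what the drawing shows. N3 carries the aryl ring with its chlorine in the meta position, N5 is the central nitrogen of the azide, and N9 is the free end. C8 is the alkyne carbon with the hydrogen, and C7 is the alkyne carbon that holds the trifluoroethyl side chain through a methylene. Two bonds form, N3-C8 and N9-C7. The product has a five-membered ring of three nitrogens and two carbons, with the aryl ring on one nitrogen and the side chain on a ring carbon.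

The forecaster reasoned that the chlorine would lower the azide's orbitals and that the trifluoroethyl group would make the alkyne electron-poor too. It expected a mediocre orbital match with both partners pulled the same way. The forecaster thought the distortion of both partners would stay large, and it judged that the barrier would get no strong help from electronics. The forecaster reasoned that the alkyne would have to bend and the azide would have to fold at N5. From that it expected a transition state midway between the reactants and the product. The forecaster expected N3-C8 to be the shorter forming bond since C8 should be the more accessible carbon and since it mistook N3 for the more electrophilic end of the azide, which is in fact the free end, N9. It expected N9-C7 to be the longer one because of the fluorinated chain on C7.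

Now to the calculation, taking the path as a whole. The path runs in one stage, and the saddle point on it has a single imaginary frequency of 372i cm-1. For the height of the climb, here the level is ωB97M-V/def2-TZVP//B3LYP-D3(BJ)/def2-SVP in the gas phase, energies are told in free energy (low modes after Grimme, 1 M) and a barrier is measured from the complex of the two partners, save where something else is named. The barrier in free energy (low modes after Grimme, 1 M) above the complex of the two partners in the gas phase, always with the saddle point and the minima on both sides as optimised at B3LYP-D3(BJ)/def2-SVP, comes to 20.5 kcal/mol at B3LYP-D3(BJ)/def2-SVP, 25.4 kcal/mol at M06-2X/6-311+G(d,p), 26.8 kcal/mol at M06-2X/def2-TZVP, 24.1 kcal/mol at ωB97X-D/def2-SVP and 24.6 kcal/mol at ωB97M-V/def2-TZVP. The blind forecast of 25.0 kcal/mol for the barrier in free energy (low modes after Grimme, 1 M) above the complex of the two partners at ωB97M-V/def2-TZVP//B3LYP-D3(BJ)/def2-SVP in the gas phase was 0.4 kcal/mol too high, which counts as a hit. For the step from end to end, the calculation has a -62.6 kcal/mol reaction energy in free energy (low modes after Grimme, 1 M) between the minima at the two ends of the path at ωB97M-V/def2-TZVP//B3LYP-D3(BJ)/def2-SVP in the gas phase.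

A look at the orbitals of the two partners comes next. Between them, the gap from the HOMO of partner B to the LUMO of partner A at B3LYP-D3(BJ)/def2-SVP, 6.6 eV, is smaller than the gap from the HOMO of partner A to the LUMO of partner B at B3LYP-D3(BJ)/def2-SVP, 7.1 eV. Charges are IAO charges and bond orders are Wiberg bond orders in the IAO basis, at B3LYP-D3(BJ)/def2-SVP. Partner B has given up 0.03 e of charge at the transition state, and partner A has taken up 0.03 e of charge at the transition state.

Then the two new bonds. The optimised saddle point shows N3-C8 measuring 2.21 Å at the transition state. The forecast of 2.15 Å for N3-C8 was 0.06 Å too short, which counts as a hit. The second new bond shows N9-C7 measuring 2.15 Å. The forecast of 2.25 Å for N9-C7 was 0.10 Å too long, which counts as a hit. N9-C7 at the transition state, 2.15 Å, is shorter than N3-C8, 2.21 Å. The forecast that N3-C8 would be the shorter forming bond does not hold. For comparison, the finished ring has N3-C8 measuring 1.36 Å at the product end of the path and N9-C7 measuring 1.37 Å. N3-C8 makes up 32% of the stretching of the two forming bonds in the imaginary mode, and N9-C7 makes up 68% of the stretching of the two forming bonds in the imaginary mode.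

How far have the bonds come at that point? The new pair stands at N3-C8 with a bond order of 0.27 at the transition state and N9-C7 with a bond order of 0.30. Inside the partners, the calculation has N5-N9 with a bond order of 2.11 and C8-C7 with a bond order of 2.53. N3-C8 has made 22% of its change in bond order, and N9-C7 has made 23% of its change in bond order. N9-C7 and N3-C8 are about equally far along at the transition state. The two forming bonds have made 22% of their change in bond order on average at the transition state. The blind forecast that the transition state would be central does not hold: the transition state is early.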